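Let me start from the drawing: `C[C@@H:4]1[C:6](=O)[CH:2]=[C:7]1c1ccco1>>C/[CH:4]=[C:7](\c1ccco1)[CH:2]=[C:6]=O`. C6-C4 has to break. C6-C2 rises to a double bond. C7-C4 rises to a double bond. C2-C7 drops to a single bond. The reactant holds a four-membered ring, and the product has lost that ring. C4 carries the methyl group, and in the product C4 is doubly bonded to C7. C6 keeps its oxygen and ends up with double bonds on both sides.

The step drawn here, read from left to right, is an electrocyclic ring opening of a cyclobutenone to a vinylketene.

So there is one saddle point between two minima. How high is it? And when I say "the barrier", which number do I mean? I will settle the convention, then take each kind of energy in turn.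

I fix my reference now: what follows is electronic energy at ωB97M-V/def2-TZVP on geometries from B3LYP-D3(BJ)/def2-SVP in the gas phase wherever nothing else is named, with each barrier counted from the minimum at the reactant end of the path.

I begin with the bare quantity, and this step has a barrier of 27.9 kcal/mol in electronic energy above the minimum at the reactant end of the path at ωB97M-V/def2-TZVP//B3LYP-D3(BJ)/def2-SVP in the gas phase.

Zero-point energy is my next stop. With it I write down a barrier of 26.0 kcal/mol in electronic energy with zero-point energy above the minimum at the reactant end of the path at ωB97M-V/def2-TZVP//B3LYP-D3(BJ)/def2-SVP in the gas phase. For the geometry's level, going from electronic energy to electronic energy with zero-point energy at B3LYP-D3(BJ)/def2-SVP in the gas phase lowers the barrier, counted from the minimum at the reactant end of the path, by 1.9 kcal/mol.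

Now enthalpy. I note a barrier of 26.1 kcal/mol in enthalpy above the minimum at the reactant end of the path at ωB97M-V/def2-TZVP//B3LYP-D3(BJ)/def2-SVP in the gas phase. The matching shift is this: going from electronic energy to enthalpy at B3LYP-D3(BJ)/def2-SVP in the gas phase lowers the barrier, counted from the minimum at the reactant end of the path, by 1.8 kcal/mol.

Next I record a barrier of 25.9 kcal/mol in free energy (harmonic, 1 atm) above the minimum at the reactant end of the path at ωB97M-V/def2-TZVP//B3LYP-D3(BJ)/def2-SVP in the gas phase. The matching shift is also on my list: going from electronic energy to free energy (harmonic, 1 atm) at B3LYP-D3(BJ)/def2-SVP in the gas phase lowers the barrier, counted from the minimum at the reactant end of the path, by 2.0 kcal/mol.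

Then I change the treatment of the low modes. That step of my bookkeeping brings a barrier of 25.9 kcal/mol in free energy (low modes after Grimme, 1 atm) above the minimum at the reactant end of the path at ωB97M-V/def2-TZVP//B3LYP-D3(BJ)/def2-SVP in the gas phase.

One choice remains. The standard state of a free energy for a dissolved species is the fixed reference concentration at which that species is counted. I switch to it and write a barrier of 25.9 kcal/mol in free energy (harmonic, 1 M) above the minimum at the reactant end of the path at ωB97M-V/def2-TZVP//B3LYP-D3(BJ)/def2-SVP in the gas phase. With both choices made, I have a barrier of 25.9 kcal/mol in free energy (low modes after Grimme, 1 M) above the minimum at the reactant end of the path at ωB97M-V/def2-TZVP//B3LYP-D3(BJ)/def2-SVP in the gas phase.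

That finishes the kinds of energy. Now I hold the structures still and change the method. Keeping the structures of the saddle point and of the minima on both sides as B3LYP-D3(BJ)/def2-SVP gave them, the barrier in electronic energy above the minimum at the reactant end of the path in the gas phase is 25.0 kcal/mol at B3LYP-D3(BJ)/def2-SVP, 27.3 kcal/mol at M06-2X/6-311+G(d,p), 28.6 kcal/mol at M06-2X/6-31G(d) and 27.9 kcal/mol at ωB97M-V/def2-TZVP.

I take the offsets one at a time. With B3LYP-D3(BJ)/def2-SVP as the reference, M06-2X/6-311+G(d,p)//B3LYP-D3(BJ)/def2-SVP gives a barrier, counted from the minimum at the reactant end of the path, that is 2.3 kcal/mol higher, in electronic energy in the gas phase. Then I go to the second offset. With B3LYP-D3(BJ)/def2-SVP as the reference, M06-2X/6-31G(d)//B3LYP-D3(BJ)/def2-SVP gives a barrier, counted from the minimum at the reactant end of the path, that is 3.6 kcal/mol higher, in electronic energy in the gas phase.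

One question is left: where does the step lead?

The step has a reaction energy in electronic energy between the minima at the two ends of the path at B3LYP-D3(BJ)/def2-SVP in the gas phase that comes to 2.3 kcal/mol.

It also has a reaction energy in electronic energy between the minima at the two ends of the path at ωB97M-V/def2-TZVP//B3LYP-D3(BJ)/def2-SVP in the gas phase that comes to 3.2 kcal/mol.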